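In the reactant `C[O:7]/[C:1](=[CH:6]\O)[NH2:9]` the carbon C1 carries two heteroatoms: the methoxy oxygen O7 and the amino nitrogen N9. Its neighbour C6, joined to it by a drawn double bond, carries a hydroxyl group and one hydrogen. In the product `C[O:7][CH:6](O)[C-:1]=[NH2+:9]` the methoxy group sits on C6, next to the hydroxyl group, and C1 keeps only the nitrogen, drawn with a formal negative charge on the carbon and a formal positive charge on N9.

Which bonds must change? C6-O7 forms and C1-O7 breaks. The methoxy group moves from one carbon to the adjacent one. As drawn, C1-C6 drops to a single bond and C1-N9 rises to a double bond. At the transition state C1, C6 and O7 form a ring of three atoms, and N9 stands outside it.

What would one expect from the structures alone? The forecaster reasoned that the oxygen would have to bridge both carbons in a three-membered arrangement that should be costly. It thought that the product should lie well above the reactant, since the double bond is given up and C1 would be left as a carbene-like centre. The forecaster concluded that the barrier should be very high and that the transition state should be late. The forecaster argued that the oxygen lone pairs could reach C6 while O7 is still attached to C1, so it expected C6-O7 to change before C1-O7. The forecaster pictured a continuous bridged motion that should run in one stage.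

Two conventions are needed for the walk along the path. For the energies, unless something else is named, an energy here is an electronic energy at B3LYP-D3(BJ)/def2-SVP in the gas phase, and a barrier is counted from the minimum at the reactant end of the path. For the bonding, bond orders are Wiberg bond orders in the IAO basis and charges are IAO charges.

Where does the methoxy oxygen stand on the way up? The thing to look at is its distance to each of the two carbons: at 25% of the stretch of the path in which the bonds change the electronic energy at B3LYP-D3(BJ)/def2-SVP in the gas phase is 62.5 kcal/mol above the minimum at the reactant end of the path, with C6-O7 at 2.16 Å (bond order 0.10), C1-O7 at 1.76 Å (0.64).

Where does the top of the path lie? In the calculation the transition state comes at 42% of the stretch of the path in which the bonds change. On the position of the saddle point, the blind forecast that the transition state would be late does not hold: judged by how far the bond changes have come, the transition state is central.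

How high is that top? The path's own level yields a barrier in electronic energy above the minimum at the reactant end of the path at B3LYP-D3(BJ)/def2-SVP in the gas phase that comes to 71.6 kcal/mol. A single-point energy on the same geometries gives a barrier in electronic energy above the minimum at the reactant end of the path at ωB97M-V/def2-TZVP//B3LYP-D3(BJ)/def2-SVP in the gas phase that comes to 73.7 kcal/mol. The blind forecast of 45.0 kcal/mol for the barrier in electronic energy above the minimum at the reactant end of the path at B3LYP-D3(BJ)/def2-SVP in the gas phase came out 26.6 kcal/mol too low.

How do the two carbon-oxygen bonds stand relative to each other? Each has a midpoint of its own: C1-O7 reaches half of its change at 39% of the stretch of the path in which the bonds change, and C6-O7 reaches half of its change at 53% of that stretch. Concerning the sequence, the blind forecast that C6-O7 would change before C1-O7 along the path is one that the numbers lean against: they put C1-O7 ahead, though not by enough on every measure for a firm call.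

Does the path pause anywhere between the two ends? As to its shape, the forecast that the path would run in one stage holds: along the path the bonds change in one stage.

What remains to look at is the product end, where O7 belongs to C6 and the contact with C1 is the one to check: at 98% of the stretch of the path in which the bonds change the electronic energy at B3LYP-D3(BJ)/def2-SVP in the gas phase is 36.8 kcal/mol above the minimum at the reactant end of the path, with C6-O7 at 1.44 Å (bond order 0.88), C1-O7 at 2.19 Å (0.11).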